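Let us begin at the board with the two molecules as drawn: the azide `CS(=O)(=O)[N:1]=[N+:2]=[N-:7]` and the alkene `N#CCOC(=O)[CH:9]=[CH2:8]`. Along the azide chain, N1 carries the sulfonyl group, N2 stands in the middle, and N7 is the terminal nitrogen, with nothing further attached. On the double bond, C9 carries the ester group, whose alcohol part ends in a cyano group, and C8 is a plain methylene end. So neither partner looks the same from its two ends.

Two ends meeting two ends gives two ways of joining, and we write both out. One is `CS(=O)(=O)[N:1]=[N+:2]=[N-:7].N#CCOC(=O)[CH:9]=[CH2:8]>>CS(=O)(=O)[N:1]1[N:2]=[N:7][CH2:8][C@@H:9]1C(=O)OCC#N`, ending at `CS(=O)(=O)[N:1]1[N:2]=[N:7][CH2:8][C@@H:9]1C(=O)OCC#N`: N1-C9 forms and N7-C8 forms, with the substituted carbon on the substituted nitrogen. The other is `CS(=O)(=O)[N:1]=[N+:2]=[N-:7].N#CCOC(=O)[CH:9]=[CH2:8]>>CS(=O)(=O)[N:1]1[N:2]=[N:7][C@H:9](C(=O)OCC#N)[CH2:8]1`, ending at `CS(=O)(=O)[N:1]1[CH2:8][C@@H:9](C(=O)OCC#N)[N:7]=[N:2]1`: N1-C8 forms and N7-C9 forms, with the substituted carbon on the terminal nitrogen. Both drawings close a ring of five atoms, and in both, C8-C9 drops to a single bond and N1-N2 drops to a single bond. The same atoms take part each time, and the pairing is what differs.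

So we put our questions on the board. How far has each new bond come at each transition state? Does one of the two new bonds sit closer in than its partner? Which pairing has the smaller barrier, and by how much? And how do the two rings compare once they are made?

For how far a bond has come we need a yardstick: bond orders are Wiberg bond orders in the IAO basis, at B3LYP-D3(BJ)/def2-SVP.

We take the substituted carbon at substituted nitrogen pairing now. The optimised structure has N1-C9 at 2.18 Å and N7-C8 at 2.00 Å at the transition state of the substituted carbon at substituted nitrogen path. How far along are these two bonds? N1-C9 stands at 32% of its change in bond order, and N7-C8 stands at 45% of its change in bond order.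

Now we swap the ends of the alkene. The calculation has N1-C8 at 2.00 Å and N7-C9 at 2.26 Å at the transition state of the substituted carbon at terminal nitrogen path. And how far along are these two? N1-C8 stands at 44% of its change in bond order, and N7-C9 stands at 33% of its change in bond order.

Next come the energies. The setting, unless another is named: electronic energy, ωB97M-V/def2-TZVP//B3LYP-D3(BJ)/def2-SVP, the gas phase, with a barrier measured from the separated molecules. What barrier does each pairing have? In the calculation, going from the substituted carbon at substituted nitrogen path to the substituted carbon at terminal nitrogen path lowers the barrier in electronic energy above the separated molecules at ωB97M-V/def2-TZVP//B3LYP-D3(BJ)/def2-SVP in the gas phase by 1.9 kcal/mol, from 17.0 kcal/mol to 15.1 kcal/mol. The substituted carbon at terminal nitrogen path is favoured over the substituted carbon at substituted nitrogen path, of the paths computed.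

Where do the two transition states stand along their paths? The transition state is early in both paths. Which new bond sits closer in at each one? N7-C8 at the transition state of the substituted carbon at substituted nitrogen path, 2.00 Å, is shorter than N1-C9, 2.18 Å, and N1-C8 at the transition state of the substituted carbon at terminal nitrogen path, 2.00 Å, is shorter than N7-C9, 2.26 Å.

Now we look at the two rings as drawn: C9 sits on N1 in one and on N7 in the other. For these two rings, the reaction energy in electronic energy between the separate, relaxed molecules of the two sides at ωB97M-V/def2-TZVP//B3LYP-D3(BJ)/def2-SVP in the gas phase on the substituted carbon at terminal nitrogen path, -25.2 kcal/mol, is higher than that on the substituted carbon at substituted nitrogen path, -28.0 kcal/mol.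

One more pair of barriers belongs on the board. The barrier in electronic energy above the separated molecules at B3LYP-D3(BJ)/def2-SVP in the gas phase on the substituted carbon at substituted nitrogen path, 8.4 kcal/mol, and that on the substituted carbon at terminal nitrogen path, 8.0 kcal/mol, are about the same.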